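Let us put the reactant on the board, `C/[C:3](O)=[C:4](/O)[N:8]=[O:6]`, and simply read it. C3 carries a methyl group and a hydroxyl group. C4, its partner in the double bond, carries the other hydroxyl group and the nitroso nitrogen N8, and N8 ends in O6. So we have a chain of four atoms, C3, C4, N8, O6, with a double bond drawn at each end. The product is `C[C:3]1(O)[O:6][N:8]=[C:4]1O`, a ring of four atoms as drawn.

What has to happen? C3-O6 forms, and that is the only new bond. C4-C3 drops to a single bond. C4-N8 rises to a double bond. N8-O6 drops to a single bond. Nothing is cut, and the reacting atoms form a ring of four atoms at the saddle point.

Before we look at any number, let us hear somebody who saw only these drawings. The forecaster reasoned that the closure gives up the conjugation of the open chain. It reasoned that a small ring with a weak nitrogen-oxygen single bond beside a carbon-nitrogen double bond would be costly to build. The forecaster concluded that the product should lie above the reactant, so the transition state should look like the product and come late. The motion was expected to be a single swing of the chain with all four bonds reorganising at once, and no intermediate was expected on the way. From the lost conjugation and the cost of the ring, the forecaster expected a correspondingly demanding climb.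

Now we walk the path ourselves. Two conventions go up in the corner of the board. For everything that follows, energies are given in electronic energy at B3LYP-D3(BJ)/def2-SVP in the gas phase, unless something else is named, and a barrier is counted from the minimum at the reactant end of the path. And by bond order is meant the Wiberg bond order in the IAO basis, by charge the IAO charge.

We start at the reactant end and keep our eye on the gap between C3 and O6. The calculation finds that at 2% of the stretch of the path in which the bonds change the electronic energy at B3LYP-D3(BJ)/def2-SVP in the gas phase is 19.1 kcal/mol above the minimum at the reactant end of the path, with C3-O6 at 2.44 Å (bond order 0.16).

Where on this stretch is the top? In the computed path, the transition state lies at 39% of the stretch of the path in which the bonds change. On the position of the saddle point, the blind forecast that the transition state would be late does not hold: judged by how far the bond changes have come, the transition state is early.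

How high is it there? The path's own level yields a barrier in electronic energy above the minimum at the reactant end of the path at B3LYP-D3(BJ)/def2-SVP in the gas phase that comes to 26.5 kcal/mol. Single points on the same geometries give a barrier in electronic energy above the minimum at the reactant end of the path at ωB97M-V/def2-TZVP//B3LYP-D3(BJ)/def2-SVP in the gas phase that comes to 25.6 kcal/mol. Set against the first of these two values, the blind forecast of 33.0 kcal/mol for the barrier in electronic energy above the minimum at the reactant end of the path at B3LYP-D3(BJ)/def2-SVP in the gas phase lies 6.5 kcal/mol over the calculated value.

Next we go over the top and ask where the new bond stands at its own midpoint. For that bond, C3-O6 reaches half of its change at 50% of the stretch of the path in which the bonds change.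

What about the course of the four bond changes as a whole? The blind forecast that the path would run in one stage holds: along the path the bonds change in one stage.

Finally we look at the ring at the product end of the stretch, again at the contact of C3 and O6. There, at 98% of the stretch of the path in which the bonds change the electronic energy at B3LYP-D3(BJ)/def2-SVP in the gas phase is 5.5 kcal/mol above the minimum at the reactant end of the path, with C3-O6 at 1.53 Å (bond order 0.84).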